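I start with what sits on the reacting atoms. The first molecule is `C[N-:8][N+:6]#[C:5]c1ccc(F)cc1`. Its carbon C5 carries a fluorophenyl ring, with the fluorine para to the point of attachment. N6 sits next to C5 with the formal plus charge, and N8 at the other end carries the formal minus charge and a methyl group. The second molecule is `CS[C:1]#[C:3]C`, an internal alkyne: C1 carries a methylthio group, C3 a methyl group, and C1-C3 is the triple bond between them. The change as drawn is `C[N-:8][N+:6]#[C:5]c1ccc(F)cc1.CS[C:1]#[C:3]C>>CS[c:1]1[c:5](-c2ccc(F)cc2)[n:6][n:8](C)[c:3]1C`.

The step drawn here, read from left to right, is a 1,3-dipolar cycloaddition of a nitrile imine to an alkyne.

Reading the right-hand side gives the new connections. C5-C1 forms and N8-C3 forms in the same step, so the carbon with the fluorophenyl ring ends up beside the carbon with the sulfur, and the nitrogen with the methyl group beside the carbon with the other methyl group. The product `CS[c:1]1[c:5](-c2ccc(F)cc2)[n:6][n:8](C)[c:3]1C` holds a five-membered ring with two nitrogens next to each other. C1-C3 and C5-N6 are triple bonds on the left and ring bonds on the right. Two things stay open in the drawing: where the transition state lies, and whether the two new bonds change one after the other.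

Two conventions first: energies are given in electronic energy at B3LYP-D3(BJ)/def2-SVP in the gas phase and a barrier is counted from the complex of the two partners, unless something else is named, and the bond orders are of Wiberg's kind, in the IAO basis.

Where does the transition state lie? The transition state comes at 19% of the stretch of the path in which the bonds change. The atoms to watch there are C5 and C1 on one side, N8 and C3 on the other. 19% into the stretch of the path in which the bonds change, the electronic energy at B3LYP-D3(BJ)/def2-SVP in the gas phase stands at 11.2 kcal/mol above the complex of the two partners; C5-C1 is 2.41 Å long (bond order 0.20), N8-C3 is 2.36 Å long (0.20).

The climb to the transition state comes out as an 11.2 kcal/mol barrier at B3LYP-D3(BJ)/def2-SVP in the gas phase, in electronic energy, above the complex of the two partners. Right beside it stands a 12.8 kcal/mol barrier at ωB97M-V/def2-TZVP//B3LYP-D3(BJ)/def2-SVP in the gas phase, in electronic energy, above the complex of the two partners.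

How far have the forming bonds come at the transition state? At the transition state the two forming bonds stand, on average, at 16% of their change in bond order; under 40% counts as early and over 60% as late, so it is early; the per cent of the stretch measures something else, the place on the way. And which of C5-C1 and N8-C3 has come further? C5-C1 and N8-C3 are about equally far along at the transition state.

Do the two bonds change one after the other, or side by side? Along the path C5-C1 and N8-C3 change together. The path runs in one stage.

Where on the stretch does each bond reach the midpoint of its change? C5-C1 has made half of its change by 43% of the stretch of the path in which the bonds change, and N8-C3 has made half of its change by 44% of that stretch.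

Look at C5-C1 and N8-C3 once more. 76% into the stretch of the path in which the bonds change, the electronic energy at B3LYP-D3(BJ)/def2-SVP in the gas phase stands at 67.9 kcal/mol below the complex of the two partners; C5-C1 is 1.55 Å long (bond order 1.14), N8-C3 is 1.45 Å long (1.11). The path goes on beyond the point at 76% of that stretch: the energy there is still 37.2 kcal/mol above the minimum at the product end of the path. The step comes with a reaction energy of -105.1 kcal/mol at B3LYP-D3(BJ)/def2-SVP in the gas phase, in electronic energy, between the minima at the two ends of the path.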